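Note to self on this cycloaddition step, so I can rebuild it from the drawing: `C/[N+:3]([CH2-:7])=[CH:9]/C#N.CO[C:2](C)=[CH2:8]>>CO[C@@:2]1(C)[CH2:7][N:3](C)[C@@H:9](C#N)[CH2:8]1`.

Start with the left partner, `[CH2-:7]/[N+:3](C)=[CH:9]\C#N`. N3 sits in the middle of it and carries a methyl group and a formal plus charge. One neighbour of N3 is C7, a methylene end with a formal minus charge. The other neighbour is C9, joined to N3 by a double bond as drawn, and C9 carries one hydrogen and the cyano group. So the three-atom unit C7, N3, C9 has a carbon at each end, and those two ends are the atoms that take up new bonds.

The right partner, `[CH2:8]=[C:2](C)OC`, is an alkene. C2 carries a methoxy group and a methyl group, and C8 is a plain methylene end, joined to C2 by the double bond.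

Now pair them as the labels say. C9, the end with the cyano group, meets C8, so C9-C8 forms. C7 meets C2, the carbon with the methoxy and methyl groups, so C7-C2 forms. Those are the two new bonds, and C8-C2 and N3-C9 each drop to a single bond. Counting round the product, `CO[C@:2]1(C)[CH2:8][C@H:9](C#N)[N:3](C)[CH2:7]1`, from C2 through C7, N3, C9 and C8 and back to C2 gives a five-membered ring. N3 is now a neutral ring nitrogen that keeps its methyl group. C7 and C8 each keep two hydrogens and become ring methylene groups. C2 holds both the methoxy and the methyl group, C9 keeps its hydrogen and its cyano group, and both carbons are drawn as stereocentres. Every atom of both reactants stands in the product. The transition state of this step is endo. Endo and exo go by the alkene's methyl group here, and not by its ether group.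

Energies are electronic, at B3LYP-D3(BJ)/def2-SVP; the barrier is counted from the complex of the two partners; each number in a solvent rests on single points at the gas-phase geometries and is set against the gas phase; 0.5 kcal/mol or less counts as about the same. The calculation gives this step a barrier of 13.2 kcal/mol in the gas phase. For acetonitrile, the conductor-like model raises the barrier by 1.6 kcal/mol; SMD raises it by 2.0 kcal/mol. For toluene, the conductor-like model raises the barrier by 0.9 kcal/mol; SMD raises it by 1.1 kcal/mol. Acetonitrile leaves the barrier 0.7 kcal/mol above where toluene leaves it, both in the conductor-like model. Charges are IAO charges. The labelled atoms are C7, N3 and C9 of the three-atom unit and C2 and C8 of the alkene, and at them C9-C8 and C7-C2 form and C8-C2 and N3-C9 each drop to a single bond. Signs aside, the labelled atoms bear 0.29 e less charge at the transition state than at the reactant end of the path. Of every 100 steps computed alike whose labelled atoms bear over 0.10 e less charge, signs aside, at the transition state, acetonitrile in the conductor-like model lowers the barrier in 31, leaves it about the same in 37 and raises it in 32: this step is one of the 32 with the higher barrier; in SMD acetonitrile raises this step's barrier.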